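What is the gap between the barriers of this step in two kinds of calculation, and what do I allow for on a next step of its class? Let us take it from the structures and read off what sits at the reacting atoms in `CC=[C:9]=[O:4].C[C:1](F)=[C:3]=O>>C/C=[C:9]1/[O:4][C:3](=O)[C@:1]1(C)F`. As drawn, from left to right, this step is a [2+2] cycloaddition of two ketenes to a 4-alkylidene beta-lactone (the diketene type). The left-hand molecule is `CC=[C:9]=[O:4]`. Its C9 holds a double bond to O4 and, on its other side, a double bond to a carbon that bears one hydrogen and a methyl group. C9 itself bears no hydrogen. The right-hand molecule is `C[C:1](F)=[C:3]=O`. Its central carbon is C3, which holds a double bond to an unlabelled oxygen and a double bond to C1. C1 is the end carbon, and it bears a methyl group and a fluorine atom. The reacting atoms are four: C9 and O4 from the left-hand molecule, C1 and C3 from the right-hand one. Two bonds form. C1-C9 joins the end carbon of the right-hand molecule to the central carbon of the left-hand one. C3-O4 joins the central carbon of the right-hand molecule to the oxygen of the left-hand one. C1-C3 drops to a single bond, and C9-O4 drops to a single bond. The double bond from C9 to its neighbouring carbon stays as drawn, and so does the double bond from C3 to its unlabelled oxygen. What is new in the product, `C/C=[C:9]1/[O:4][C:3](=O)[C@:1]1(C)F`, is a four-membered ring of C9, O4, C3 and C1. C1 now bears four single bonds, to its methyl group, its fluorine atom, C3 and C9. Electronic energies in the gas phase, barriers from the separated molecules; both levels on geometries from B3LYP-D3(BJ)/def2-SVP. -5.7 kcal/mol: by so much this step's barrier moves from B3LYP/def2-SVP, 20.1 kcal/mol, to B3LYP-D3(BJ)/def2-SVP, 14.4 kcal/mol. That move has a median of -6.1 kcal/mol in its class (266 steps computed alike) and runs from -7.6 kcal/mol to -4.8 kcal/mol in eight of ten: this step lies inside that span. Add the class's median to a barrier at B3LYP/def2-SVP: in eight of ten or more of these steps the sum lay within 1.5 kcal/mol of the barrier at B3LYP-D3(BJ)/def2-SVP; on a next step of the class allow for as much. On this step itself 20.1 kcal/mol with the median added gives 14.0 kcal/mol, 0.4 kcal/mol from the 14.4 kcal/mol at B3LYP-D3(BJ)/def2-SVP: within that allowance.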